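`C[NH:3][C:4](=O)[CH:7](N)N`

Look at the groups around the reacting atoms. On the nitrogen N3 you find a methyl group and one hydrogen, H3. N3 is bonded to the carbonyl carbon C4, which carries the carbonyl oxygen. C4 is also bonded to C7, and C7 bears two amino groups and one hydrogen of its own. The reactant, then, is an amide with a methyl group on its nitrogen and a diaminomethyl group on its carbonyl carbon. The step as drawn, with labels on the reacting atoms, is `C[NH:3][C:4](=O)[CH:7](N)N>>N[CH2:7]N.C[N:3]=[C:4]=O`. What is called its class here: steps of two public data sets, computed anew, whose bonds form, break and change in order between the same elements and in the same pattern as this one's.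

What do you have at the start, and what at the end? You start with one molecule, `C[NH:3][C:4](=O)[CH:7](N)N`, and you end with two: diaminomethane, `N[CH2:7]N`, and methyl isocyanate, `C[N:3]=[C:4]=O`. Which bonds change? Take the hydrogen on the nitrogen. N3-H3 breaks, and where does H3 go? It goes to C7, where C7-H3 forms as a new bond. The amide's carbon chain is cut in the same step: C7-C4 breaks, and that separates the two product molecules. N3-C4 rises to a double bond. At the saddle point the reacting atoms C7, C4, N3 and H3 form a ring of four atoms.

What does each atom bear at the end? C7 now has two hydrogens beside its two amino groups. N3 keeps its methyl group and has no hydrogen left. C4 is bonded to two atoms, N3 and the oxygen, with a double bond to each.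

Geometries from B3LYP-D3(BJ)/def2-SVP; on them electronic energies in the gas phase, barriers from the minimum at the reactant end of the path. +0.5 kcal/mol: by so much this step's barrier moves from B3LYP/def2-SVP, 90.6 kcal/mol, to B3LYP-D3(BJ)/def2-SVP, 91.1 kcal/mol. That move has a median of 0.0 kcal/mol in its class (175 steps computed alike) and runs from -0.5 kcal/mol to +0.6 kcal/mol in eight of ten: this step lies inside that span. Between B3LYP/def2-SVP and B3LYP-D3(BJ)/def2-SVP the class's median move is small, 0.0 kcal/mol: on a next step of this class computed alike it is the allowance that counts: 0.6 kcal/mol around the barrier at B3LYP/def2-SVP with the median added, as in eight of ten or more of these steps. This step's own sum, 90.6 kcal/mol, misses its barrier at B3LYP-D3(BJ)/def2-SVP by 0.5 kcal/mol: within the allowance; with nothing added the two barriers lie 0.5 kcal/mol apart; this step is one of the 175 steps counted.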